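`CC(C)[C:3]#[N+:1][O-:5].C/[CH:2]=[CH:9]/C>>CC(C)[C:3]1=[N:1][O:5][C@H:9](C)[C@H:2]1C`

`CC(C)[C:3]#[N+:1][O-:5].C/[CH:2]=[CH:9]/CO>>CC(C)[C:3]1=[N:1][O:5][C@H:9](CO)[C@H:2]1C`

The pair shown is made of two reactions of a single class: from left to right as drawn, a 1,3-dipolar cycloaddition of a nitrile oxide to an alkene each time.

One group separates the two structures: C9 of the alkene carries a methyl group in the methyl member and a hydroxymethyl group in the hydroxymethyl member. On the left-hand side of each reaction stand two separate molecules: the same nitrile oxide in both, and the alkene that bears that group. In the nitrile oxide, C3 is triply bonded to N1, N1 is bonded to O5, N1 has a formal positive charge and O5 a formal negative one. In the alkene, C2 and C9 share a double bond. On the right-hand side of each reaction stands one molecule with a ring of five atoms, C3, N1, O5, C9 and C2, and no formal charges. Two bonds form, the same in both members: C3-C2 and O5-C9. C2-C9 drops to a single bond, and C3-N1 drops from a triple to a double bond. The changed group stands on C9 on both sides of each reaction: on a carbon of the double bond on the left, and on the ring carbon bonded to O5 on the right. In the hydroxymethyl member, the hydroxyl oxygen stands one carbon away from C9, with the methylene carbon between them.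

The same structures, optimised at B3LYP-D3(BJ)/def2-SVP, are used for both kinds of energy, and the harmonic frequencies come from that level; only the kind of energy changes; level and medium stay B3LYP-D3(BJ)/def2-SVP and the gas phase; two reaction energies within 1.0 kcal/mol of each other are too close to call; otherwise the more negative one is named as the lower; one definition serves both members: right-hand side less left-hand side, taken between the separate, relaxed molecules of the two sides; in the free energies the temperature is 298.15 K and each molecule is an ideal gas at 1 atm; a product that is one molecule has less free motion than the two reactants had, and only the free energy counts that loss of entropy.

The methyl member's reaction energy in electronic energy amounts to -43.2 kcal/mol, the hydroxymethyl member's to -46.9 kcal/mol; the difference comes to 3.7 kcal/mol, and the lower value belongs to the hydroxymethyl member.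

The methyl member has a reaction energy of -25.8 kcal/mol in free energy, the hydroxymethyl member one of -28.2 kcal/mol; the difference comes to 2.4 kcal/mol, and the lower value belongs to the hydroxymethyl member.

Run the hydroxymethyl member's reaction forwards and the methyl member's backwards, on paper: the energy of that exchange is the hydroxymethyl member's reaction energy less the methyl member's.

Between electronic energy and free energy the shifts in reaction energy are +17.4 kcal/mol for the methyl member, +18.7 kcal/mol for the hydroxymethyl member; the difference was -3.7 kcal/mol and becomes -2.4 kcal/mol: a change of 1.3 kcal/mol.

From 961 reactions of this class 865 pairs were formed and counted: this change of the kind of energy shifts a reaction energy by 17.2 kcal/mol and the difference within a pair by 0.5 kcal/mol, median sizes; in eight pairs out of ten the difference changes by at most 1.0 kcal/mol; a lower member is named in electronic energy in 624 pairs; in free energy that member stays lower in 553, gives way in none, and the call is too close in 71; this pair is part of that count.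

In the case of one more pair from this class, the difference in free energy can be put equal to the one in electronic energy, a rule that is off by 1.0 kcal/mol or less eight times out of ten; the lower member stays the lower in 553 of 624 pairs that can be ranked; single reaction energies are shifted at least twice as much, 17.2 kcal/mol against 0.5 kcal/mol in the median; what is measured is the change of the kind of energy, not the error of the harmonic treatment.

Held against that rule, this pair's difference changes by 1.3 kcal/mol, outside the rule's 1.0 kcal/mol; the hydroxymethyl member stays the lower member, in electronic energy and in free energy.

How often such an estimate holds was counted on some computed cases of the class; for further cases it may hold less often.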